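The bonds to make and break in `CC(C)C(C)(C)[C:1]#[CH:6].Cl[B:9](Cl)[Cl:3]>>CC(C)C(C)(C)/[C:1](=[CH:6]/[Cl:3])[B:9](Cl)Cl`: C1-B9 and C6-Cl3 form, and B9-Cl3 breaks. As drawn, from left to right, this step is a haloboration of an alkyne, boron and the halogen adding to one side over four centres. Partner A is `[CH:6]#[C:1]C(C)(C)C(C)C`, which bears C1 and C6, and partner B is `Cl[B:9](Cl)[Cl:3]`, which bears Cl3 and B9.

Start with the drawing. C1 carries a carbon that holds two methyl groups and an isopropyl group, while C6 carries hydrogen. B9 holds three chlorines, and Cl3 is the one that has to move across to C6. The triple bond C1-C6 ends up as a double bond, and B9 keeps two chlorines. That leaves some practical questions. Does boron reach C1 first, or does chlorine reach C6 first? How far has Cl3 left boron at the saddle point? Which partner pays more to get into shape, and how high is the climb?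

The saddle point has 1.70 Å for C1-B9 and 2.42 Å for C6-Cl3 and 1.94 Å for B9-Cl3 at the transition state, and it carries a single imaginary frequency of 200i cm-1. For scale, the starting molecule has B9-Cl3 measuring 1.75 Å at the reactant end of the path. The finished product has C1-B9 measuring 1.57 Å at the product end of the path and C6-Cl3 measuring 1.75 Å.

To judge progress, we need a common yardstick: the charges are IAO charges and the bond orders are of Wiberg's kind, in the IAO basis, at B3LYP-D3(BJ)/def2-SVP. C1-B9 stands at 70% of its change in bond order at the transition state, while C6-Cl3 stands at 25% of its change in bond order. Then there is the bond being broken: B9-Cl3 stands at 35% of its change in bond order. As for the sequence, along the path C6-Cl3 lags behind C1-B9, and along the path C1-B9 changes before B9-Cl3. Along the path C6-Cl3 and B9-Cl3 change together. This is a central transition state, and the path runs in one stage.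

What happens to the charge at the carbon that receives chlorine? C6 holds -0.26 e on C6 at the reactant end of the path, and then 0.00 e on C6 at the transition state. The travelling chlorine Cl3 holds -0.04 e on Cl3 at the reactant end of the path, and then -0.15 e on Cl3 at the transition state.

Now for the cost. What follows is free energy (harmonic, 1 atm) at ωB97M-V/def2-TZVP on geometries from B3LYP-D3(BJ)/def2-SVP in the gas phase, with each barrier counted from the complex of the two partners, wherever nothing else is named. Bending each partner comes first in this accounting, and the electronic distortion energy of partner B at B3LYP-D3(BJ)/def2-SVP in the gas phase, 32.4 kcal/mol, is larger than that of partner A, 20.0 kcal/mol. Against that bill stands an electronic interaction energy of -39.6 kcal/mol between the two distorted partners at the transition state at B3LYP-D3(BJ)/def2-SVP in the gas phase. For the climb itself, the calculation gives a barrier of 25.5 kcal/mol in free energy (harmonic, 1 atm) above the complex of the two partners at ωB97M-V/def2-TZVP//B3LYP-D3(BJ)/def2-SVP in the gas phase. The step closes with a reaction energy that comes to -3.3 kcal/mol in free energy (harmonic, 1 atm) between the minima at the two ends of the path at ωB97M-V/def2-TZVP//B3LYP-D3(BJ)/def2-SVP in the gas phase.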